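Let's take this case the way the forecaster met it. The forecaster could see the structures, the bonds that change, the level, the medium and the question that was asked, and it could see no number of the calculation. You start from the same place, so here is the reaction as drawn, with labels on the reacting atoms: `CCC(=O)c1ccc([C:1]#[N+:7][S-:5])cc1.Br[C:4]#[CH:9]>>CCC(=O)c1ccc(-[c:1]2[n:7][s:5][c:4](Br)[cH:9]2)cc1`. As drawn, from left to right, this step is a 1,3-dipolar cycloaddition of a nitrile sulfide to an alkyne. Partner A is `CCC(=O)c1ccc([C:1]#[N+:7][S-:5])cc1`, which bears C1, S5 and N7, and partner B is `[CH:9]#[C:4]Br`, which bears C4 and C9.

What can you read off the drawing? On the left, a benzene ring carries a ketone chain at one end and the carbon C1 at the other. C1 is joined to N7, and N7 is joined to S5. On the right you have a two-carbon alkyne with bromine on C4 and hydrogen on C9. Now read the product side, and you find a five-membered ring. N7 stands in it between C1 and S5, and the bromine stays on C4. Which bonds must form? Two of them: C1-C9 and S5-C4.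

What did the forecaster make of this? It reasoned that a nitrile sulfide was an unstable, high-lying dipole. It argued that the propionyl group and the bromine would bring the frontier orbitals of the two partners into reasonable match. From that it expected a barrier typical of an activated dipole meeting an electron-poor alkyne.

Then come the two new bonds. The forecaster expected C1-C9 to be the more advanced one because it joined the smaller, harder end of the dipole to the terminal alkyne carbon. It reasoned that S5-C4 should stay long because the large, soft sulfur should lag. And the look of the transition state? The forecaster judged that an exothermic ring closure from a reactive dipole would put the transition state before the midpoint of bond formation; it judged that the shortening of C1-C9 would bring it back to central.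

Now you can open the calculation. Energies are given in electronic energy at ωB97M-V/def2-TZVP//B3LYP-D3(BJ)/def2-SVP in the gas phase, unless something else is named, and a barrier is counted from the complex of the two partners.

How high is the climb? One figure is a barrier in electronic energy above the separated molecules at B3LYP-D3(BJ)/def2-SVP in the gas phase that comes to 8.1 kcal/mol. Then comes a barrier in electronic energy above the complex of the two partners at ωB97M-V/def2-TZVP//B3LYP-D3(BJ)/def2-SVP in the gas phase that comes to 16.3 kcal/mol. The blind forecast of 20.0 kcal/mol for the barrier in electronic energy above the complex of the two partners at ωB97M-V/def2-TZVP//B3LYP-D3(BJ)/def2-SVP in the gas phase came out 3.7 kcal/mol too high.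

What does it take to reach that point? The electronic distortion energy of partner B at B3LYP-D3(BJ)/def2-SVP in the gas phase, 8.7 kcal/mol, is smaller than that of partner A, 11.7 kcal/mol. Set against these stands an electronic interaction energy of -12.2 kcal/mol between the two distorted partners at the transition state at B3LYP-D3(BJ)/def2-SVP in the gas phase. Over the whole step you get a reaction energy in electronic energy between the minima at the two ends of the path at ωB97M-V/def2-TZVP//B3LYP-D3(BJ)/def2-SVP in the gas phase that comes to -86.9 kcal/mol.

What about the saddle point itself? The path runs in one stage. The transition state shows a single imaginary frequency of 381i cm-1, and of the stretching of the two forming bonds in the imaginary mode, C1-C9 makes up 68%.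

Let's go to the ring bonds, one at a time. The optimised structure has C1-C9 measuring 2.32 Å at the transition state. The forecast of 2.25 Å for C1-C9 came out 0.07 Å too short, which counts as a hit. At the sulfur end you find S5-C4 measuring 2.77 Å. The forecast of 2.60 Å for S5-C4 came out 0.17 Å too short. Where do these contacts have to arrive? The ring closes with C1-C9 measuring 1.44 Å at the product end of the path and S5-C4 measuring 1.73 Å.

How far have the bonds come at the saddle point? You need a scale for that, and here the charges are IAO charges and the bond orders are of Wiberg's kind, in the IAO basis, at B3LYP-D3(BJ)/def2-SVP. The bond order of C1-C9 at the transition state, 0.22, and that of S5-C4, 0.20, are about the same. The two triple bonds of the drawing show a C1-N7 bond order of 2.16 at the transition state and a C9-C4 bond order of 2.61.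

What about the electrons? Partner A has given up 0.07 e of charge at the transition state, and partner B has taken up 0.07 e of charge at the transition state. On the sulfur you see S5 with a charge of -0.07 e at the reactant end of the path and S5 with a charge of 0.06 e at the transition state.

Last, put the progress of the two new bonds on that scale. C1-C9 stands at 18% of its change in bond order, and S5-C4 stands at 17% of its change in bond order. At the transition state, C1-C9 and S5-C4 are about equally far along. The two forming bonds have made 18% of their change in bond order on average at the transition state. The blind forecast that the transition state would be central does not hold: this is an early transition state.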